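`CC[C:7](C)=[N+:1]=[N-:2].c1coc([C:6]#[CH:9])n1`

The diazo carbon C7 of `CC[C:7](C)=[N+:1]=[N-:2]` carries an ethyl group and a methyl group, and N2 is the terminal nitrogen. The alkyne `[CH:9]#[C:6]c1ncco1` has an oxazole ring on C6 and a hydrogen on C9. The two combine as drawn: `CC[C:7](C)=[N+:1]=[N-:2].c1coc([C:6]#[CH:9])n1>>CC[C@:7]1(C)[N:1]=[N:2][C:6](c2ncco2)=[CH:9]1`. Two bonds form, C7-C9 and N2-C6, and C7-N1 drops to a single bond while C6-C9 drops to a double bond. The product holds a five-membered ring with one nitrogen-nitrogen double bond and one carbon-carbon double bond. As drawn, from left to right, this step is a 1,3-dipolar cycloaddition of a diazo compound to an alkyne.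

How high should the climb be? The forecaster reasoned that the two alkyl groups on C7 would raise the filled orbital of the dipole. It expected the oxazole ring to activate the alkyne. It expected a cost as C7 turned pyramidal. It judged alkynes slightly less reactive than alkenes in such additions. The forecaster weighed the barrier from this balance.

How far down should the product lie? The forecaster reasoned that turning pi bonds into two new sigma bonds would be strongly favorable. It expected the oxazole ring to conjugate with the new ring double bond. It expected some cost at the new tetrahedral centre. It concluded that the step should be clearly exothermic.

What does the calculation give for the climb? Unless the sentence names something else, read every energy as electronic energy at ωB97M-V/def2-TZVP on geometries from B3LYP-D3(BJ)/def2-SVP in the gas phase and every barrier as measured from the separated molecules. The saddle point stands at an 8.5 kcal/mol barrier above the separated molecules, in electronic energy at ωB97M-V/def2-TZVP//B3LYP-D3(BJ)/def2-SVP in the gas phase. The blind forecast of 12.0 kcal/mol for the barrier in electronic energy above the separated molecules at ωB97M-V/def2-TZVP//B3LYP-D3(BJ)/def2-SVP in the gas phase lies 3.5 kcal/mol over the calculated value.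

From where is the climb counted? The two partners can also start from the complex that they form, the minimum at the reactant end of the path. From that starting point the step has a 14.9 kcal/mol barrier above the complex of the two partners, in electronic energy at ωB97M-V/def2-TZVP//B3LYP-D3(BJ)/def2-SVP in the gas phase.

How far apart do the two zeros lie? Counted from the complex of the two partners the barrier in electronic energy at B3LYP-D3(BJ)/def2-SVP in the gas phase is 8.3 kcal/mol higher than counted from the separated molecules. Keep basis-set superposition in mind: with a double-zeta basis, partners that sit close use each other's basis functions, so the complex and the saddle point both come out a few kcal/mol too low relative to the separated molecules.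

What happens when the method changes? Level after level on the same structures (the saddle point and the minima on both sides, from B3LYP-D3(BJ)/def2-SVP), the barrier in electronic energy above the separated molecules in the gas phase reads 5.3 kcal/mol at B3LYP-D3(BJ)/def2-SVP, 4.2 kcal/mol at B3LYP-D3(BJ)/6-31G(d), 8.2 kcal/mol at ωB97X-D/def2-SVP and 8.5 kcal/mol at ωB97M-V/def2-TZVP. Each method can also be set beside the one that supplied the geometries. Set against B3LYP-D3(BJ)/def2-SVP, B3LYP-D3(BJ)/6-31G(d)//B3LYP-D3(BJ)/def2-SVP lowers the barrier, counted from the separated molecules, by 1.1 kcal/mol; both barriers are in electronic energy in the gas phase. Set against B3LYP-D3(BJ)/def2-SVP, ωB97X-D/def2-SVP//B3LYP-D3(BJ)/def2-SVP raises the barrier, counted from the separated molecules, by 2.9 kcal/mol; both barriers are in electronic energy in the gas phase.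

What does a surrounding medium do? Two continuum models of toluene and two of acetonitrile answer this. Going from the gas phase to a conductor-like polarizable continuum model of toluene at B3LYP-D3(BJ)/def2-SVP, in electronic energy, moves the barrier, counted from the separated molecules, by 0.2 kcal/mol: the two values count as about the same. Going from the gas phase to the SMD (solvation model based on density) continuum model of toluene at B3LYP-D3(BJ)/def2-SVP, in electronic energy, moves the barrier, counted from the separated molecules, by 0.2 kcal/mol: the two values count as about the same. Going from the gas phase to a conductor-like polarizable continuum model of acetonitrile at B3LYP-D3(BJ)/def2-SVP, in electronic energy, moves the barrier, counted from the separated molecules, by 0.6 kcal/mol: the two values count as about the same. Going from the gas phase to the SMD (solvation model based on density) continuum model of acetonitrile at B3LYP-D3(BJ)/def2-SVP, in electronic energy, lowers the barrier, counted from the separated molecules, by 1.1 kcal/mol.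

Where does the step lead? The path has a -56.9 kcal/mol reaction energy between the minima at the two ends of the path, in electronic energy at ωB97M-V/def2-TZVP//B3LYP-D3(BJ)/def2-SVP in the gas phase. The same path shows a -51.0 kcal/mol reaction energy between the minima at the two ends of the path, in electronic energy at B3LYP-D3(BJ)/def2-SVP in the gas phase. The two sides have a -63.3 kcal/mol reaction energy between the separate, relaxed molecules of the two sides, in electronic energy at ωB97M-V/def2-TZVP//B3LYP-D3(BJ)/def2-SVP in the gas phase. The blind forecast of -40.0 kcal/mol for the reaction energy in electronic energy between the separate, relaxed molecules of the two sides at ωB97M-V/def2-TZVP//B3LYP-D3(BJ)/def2-SVP in the gas phase lies 23.3 kcal/mol over the calculated value.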